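How close can someone come to the barrier and the bond lengths of this step from the structures alone?

Let us begin with what the forecaster could see, and what it could not. It could see the structures, the bonds that change, the level and the medium; it could see no calculated number. The reaction as drawn is `s1c2c(cc1C[C@@H]1C3CC[N:5](CC3)C1)cccc2.C(NC)(=O)[CH2:4][Cl:1]>>CNC(=O)[CH2:4][N@+:5]12CC[C@H](CC1)[C@@H](Cc1cc3ccccc3s1)C2.[Cl-:1]`. The step is a halide displacement at carbon by a tertiary amine. N5 in the substrate is bonded to three carbons, and C4 in the chloroacetamide is bonded to Cl1 and to the carbonyl carbon. N5-C4 forms and C4-Cl1 breaks. In the product N5 bears four carbons and a positive charge, and Cl1 stands apart as chloride.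

Follow the thinking on the height first. The forecaster reasoned that the tied-back arms on N5 left its lone pair exposed and made it unusually nucleophilic. It reasoned that the benzothiophenylmethyl group would add little, sitting on a ring carbon away from N5. It reasoned that the carbonyl next to C4 would lower the energy of the displacement and that the primary carbon would be easy to reach. The forecaster judged the main penalty to be charge separation, since a neutral amine and a neutral chloride would give an ion pair held only by its own attraction. It expected some relief from the amide hydrogen on nitrogen, which might lean towards Cl1 as Cl1 gained charge. It expected free-energy corrections to add a little to the electronic figure, because soft modes would be lost on tightening.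

The lengths come next. The forecaster reasoned that Cl1 would need a strong stretch from C4 before the charge-separated arrangement became favourable. It expected N5-C4 to stay short of a full bond at the saddle point, given the strong nucleophile and the activated carbon.

Now the calculation. Both energies and geometries stem from OrbMol v2, which is a neural network potential. Here barriers start from the partners' complex, in gas-phase free energy (298 K and 1 atm, Grimme's treatment of low modes), unless said otherwise. The calculation arrives at a barrier of 26.6 kcal/mol. The blind forecast of 21.0 kcal/mol for the barrier lies 5.6 kcal/mol under the calculated value. The path started from one initial conformer.

Turning to the shape, the optimised structure has an angle N5-C4-Cl1 of 171° at the transition state. The charges and the Wiberg bond orders are from GFN2-xTB. Bond by bond, the picture carries N5-C4 with a bond order of 0.36 at the saddle point and C4-Cl1 with a bond order of 0.51.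

On the breaking side, the chloroacetamide shows C4-Cl1 of length 1.79 Å at the start of the path. Next comes C4-Cl1 measuring 2.30 Å at the saddle point. The forecast of 2.35 Å for C4-Cl1 is 0.05 Å longer than the calculated value. The forming bond appears as N5-C4 measuring 1.50 Å at the path's product end, against N5-C4 measuring 2.02 Å at the transition state. The guess of 2.02 Å for N5-C4 is exactly the calculated value. The potential approximates ωB97M-V/def2-TZVPD.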